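Read from the drawing, `C/N=[C:8](/N)[C:6](=[O:4])[CH:5]=O>>[O+:4]#[C-:6].C/N=[C:8](/N)[CH:5]=O` has a methylimino group and an amino group on C8, the ketone oxygen O4 on C6, and a hydrogen and the aldehyde oxygen on C5. The bonds that change in this step: a carbon-carbon bond forms, two carbon-carbon bonds break and a carbon-oxygen double bond becomes a triple bond; the members of its class, steps that start from one molecule, drawn from two public data sets and recomputed here, share this pattern. The sorting looks at the changing bonds and at which of them share an atom, at nothing beyond in the molecule; the members hold up to 10 non-hydrogen atoms. The reactant `C/N=[C:8](/N)[C:6](=[O:4])[CH:5]=O` is an open chain of three carbons, C8, C6 and C5, with C6 in the middle, bonded to both of the others. Its two carbonyl groups stand side by side on C6 and C5, and the two nitrogens on C8 make that atom the carbon of an amidine. C6-C8 breaks and C6-C5 breaks, which takes C6 and O4 out of the chain as a molecule of two atoms. This is carbon monoxide, `[C-:6]#[O+:4]`, drawn with a triple bond between C6 and O4, a positive formal charge on O4 and a negative formal charge on C6. In the other product, `C/N=[C:8](/N)[CH:5]=O`, the new bond is C8-C5, and C8 now bears the aldehyde carbon directly. At the saddle point, three of the four labelled atoms, C5, C6 and C8, form a ring, and O4 lies outside it. On geometries from B3LYP-D3(BJ)/def2-SVP throughout: electronic energies in the gas phase, with barriers from the minimum at the reactant end of the path. This step's barrier is 69.1 kcal/mol at B3LYP-D3(BJ)/def2-SVP and 69.7 kcal/mol at ωB97M-V/def2-TZVP: it moves by +0.6 kcal/mol. That move has a median of +1.0 kcal/mol in its class (37 steps computed alike) and runs from -2.5 kcal/mol to +5.0 kcal/mol in eight of ten: this step lies inside that span. Here the allowance outweighs the class's median move, +1.0 kcal/mol; take the barrier at B3LYP-D3(BJ)/def2-SVP of a next step computed alike and add the median of its class; the barrier at ωB97M-V/def2-TZVP should lie within 4.0 kcal/mol of that: eight of ten or more of the counted steps lay inside. This step's own barriers, 69.1 kcal/mol at B3LYP-D3(BJ)/def2-SVP and 69.7 kcal/mol at ωB97M-V/def2-TZVP, differ by 0.6 kcal/mol; adding the median gives 70.1 kcal/mol and leaves 0.4 kcal/mol: within the allowance. This step belongs to the 37 steps counted.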